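Six reacting atoms form the ring at the saddle point of this step: `c1csc(/[CH:1]=[CH:5]/[CH:9]=[CH2:7])c1.O=C(C(F)(F)F)[CH:2]=[CH2:6]>>O=C(C(F)(F)F)[C@@H:2]1[CH2:7][CH:9]=[CH:5][C@H:1](c2cccs2)[CH2:6]1`. C1, C5, C9 and C7 belong to `[CH2:7]=[CH:9]/[CH:5]=[CH:1]/c1cccs1`, and C2 and C6 belong to `[CH2:6]=[CH:2]C(=O)C(F)(F)F`. As drawn, from left to right, this step is a Diels-Alder reaction. Two bonds form, C7-C2 and C1-C6. C9-C5 rises to a double bond. C7-C9 drops to a single bond, C5-C1 drops to a single bond, and C2-C6 drops to a single bond. The thiophene ring stays on C1 and the trifluoroacetyl group stays on C2. The transition state is endo, with the trifluoroacetyl carbonyl group s-cis to the reacting C2-C6 double bond.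

Where were these structures found? The saddle point and the minima on both sides were optimised at B3LYP-D3(BJ)/def2-SVP, and every other level here is a single point on those geometries. Two questions stay open: how high is the barrier at each level, and how far does each number stand from that of the geometry's own level?

The setting, unless another is named: electronic energy, B3LYP-D3(BJ)/def2-SVP, the gas phase, with a barrier measured from the separated molecules. On this footing the calculation gives a 7.6 kcal/mol barrier above the separated molecules, in electronic energy at B3LYP-D3(BJ)/def2-SVP in the gas phase. The step as drawn comes with a -40.1 kcal/mol reaction energy between the separate, relaxed molecules of the two sides, in electronic energy at B3LYP-D3(BJ)/def2-SVP in the gas phase.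

What does M06-2X/6-31G(d) say about this saddle point? Its single point yields a 9.4 kcal/mol barrier above the separated molecules, in electronic energy at M06-2X/6-31G(d)//B3LYP-D3(BJ)/def2-SVP in the gas phase. For the two sides it yields a -47.0 kcal/mol reaction energy between the separate, relaxed molecules of the two sides, in electronic energy at M06-2X/6-31G(d)//B3LYP-D3(BJ)/def2-SVP in the gas phase. With B3LYP-D3(BJ)/def2-SVP as the reference, M06-2X/6-31G(d)//B3LYP-D3(BJ)/def2-SVP gives a barrier, counted from the separated molecules, that is 1.8 kcal/mol higher, in electronic energy in the gas phase.

Next comes PBE0-D3(BJ)/def2-TZVP, and the question is the same. Here the saddle point lies at an 8.7 kcal/mol barrier above the separated molecules, in electronic energy at PBE0-D3(BJ)/def2-TZVP//B3LYP-D3(BJ)/def2-SVP in the gas phase. The two sides are separated by a -42.1 kcal/mol reaction energy between the separate, relaxed molecules of the two sides, in electronic energy at PBE0-D3(BJ)/def2-TZVP//B3LYP-D3(BJ)/def2-SVP in the gas phase. With B3LYP-D3(BJ)/def2-SVP as the reference, PBE0-D3(BJ)/def2-TZVP//B3LYP-D3(BJ)/def2-SVP gives a barrier, counted from the separated molecules, that is 1.1 kcal/mol higher, in electronic energy in the gas phase.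

And ωB97M-V/def2-TZVP, which carries the same basis set? The calculation arrives at a 13.4 kcal/mol barrier above the separated molecules, in electronic energy at ωB97M-V/def2-TZVP//B3LYP-D3(BJ)/def2-SVP in the gas phase. Its figure for the step as a whole is a -42.5 kcal/mol reaction energy between the separate, relaxed molecules of the two sides, in electronic energy at ωB97M-V/def2-TZVP//B3LYP-D3(BJ)/def2-SVP in the gas phase. With B3LYP-D3(BJ)/def2-SVP as the reference, ωB97M-V/def2-TZVP//B3LYP-D3(BJ)/def2-SVP gives a barrier, counted from the separated molecules, that is 5.8 kcal/mol higher, in electronic energy in the gas phase.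

Two levels remain, and they share one functional across two basis sets. What does ωB97X-D/6-311+G(d,p) give? The saddle point comes out with a 13.2 kcal/mol barrier above the separated molecules, in electronic energy at ωB97X-D/6-311+G(d,p)//B3LYP-D3(BJ)/def2-SVP in the gas phase. Product and reactants stand apart by a -43.4 kcal/mol reaction energy between the separate, relaxed molecules of the two sides, in electronic energy at ωB97X-D/6-311+G(d,p)//B3LYP-D3(BJ)/def2-SVP in the gas phase. With B3LYP-D3(BJ)/def2-SVP as the reference, ωB97X-D/6-311+G(d,p)//B3LYP-D3(BJ)/def2-SVP gives a barrier, counted from the separated molecules, that is 5.6 kcal/mol higher, in electronic energy in the gas phase.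

What, then, does ωB97X-D/def2-TZVP give? This single point delivers a 15.3 kcal/mol barrier above the separated molecules, in electronic energy at ωB97X-D/def2-TZVP//B3LYP-D3(BJ)/def2-SVP in the gas phase. The step as drawn now carries a -40.3 kcal/mol reaction energy between the separate, relaxed molecules of the two sides, in electronic energy at ωB97X-D/def2-TZVP//B3LYP-D3(BJ)/def2-SVP in the gas phase. With B3LYP-D3(BJ)/def2-SVP as the reference, ωB97X-D/def2-TZVP//B3LYP-D3(BJ)/def2-SVP gives a barrier, counted from the separated molecules, that is 7.7 kcal/mol higher, in electronic energy in the gas phase.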